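In the reaction as drawn, `O=C1N([CH:8]CSCC)C(=S)S/C1=C\c1ccc(Cl)cc1Cl.N#C[CH:3]=[CH2:1]>>[CH2:1]([CH:3]C#N)[C@H:8](N1C(=O)/C(=C/c2c(cc(cc2)Cl)Cl)SC1=S)CSCC`, C8 of the substrate is the radical centre: it bears one hydrogen, the nitrogen of a ring, and a methylene group bonded to a sulfur atom that carries an ethyl group. The ring is five-membered and holds that nitrogen, a carbonyl group, a ring sulfur, and a carbon doubly bonded to an exocyclic sulfur. Its remaining carbon carries an exocyclic double bond to a methine carbon, which bears a dichlorophenyl ring. In the acrylonitrile, C1 is the unsubstituted methylene end of the alkene, and C3 bears one hydrogen and the cyano group. The change drawn is an attack of a carbon radical on an alkene that bears an acceptor group. Between the structures, C8-C1 forms and C1-C3 falls to a single bond. In the product, C8 bears C1 as a new substituent, and the radical centre is C3, next to the cyano group.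

Three matters remain open in the drawing alone. How long is the forming bond at the transition state? How far has the alkene bond stretched there? How high is the barrier, and where does the step end in energy?

For the alkene bond, the computation returns C1-C3 measuring 1.33 Å at the path's start, C1-C3 measuring 1.36 Å at the transition state and C1-C3 measuring 1.49 Å at the path's end. Between the partners, the optimised structures have C8-C1 measuring 2.28 Å at the transition state and C8-C1 measuring 1.56 Å at the end of the path.

For the energies, values are gas-phase free energy (298 K, 1 atm, low modes treated after Grimme), measured from the two partners' complex. A neural network potential named OrbMol v2 produced structures and energies. The addition of C8 to C1 has a barrier of 6.5 kcal/mol. For this step as drawn, the calculation returns a -20.6 kcal/mol reaction energy, between the minima at either end. One arrangement and conformer of the partners was followed, and a lower one may exist. The potential was trained to match ωB97M-V/def2-TZVPD.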